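`O=[C:1]=[CH2:9].FC[C:2]#[CH:3]`

A fluoromethyl group sits on the alkyne carbon C2 and one hydrogen on the other alkyne carbon C3, while the ketene carries an oxygen on C1 and two hydrogens on C9, as the reaction drawn here has it: `O=[C:1]=[CH2:9].FC[C:2]#[CH:3]>>O=[C:1]1[CH2:9][CH:3]=[C:2]1CF`. The step drawn here, read from left to right, is a [2+2] cycloaddition of a ketene with an alkyne to a cyclobutenone. The ketene `[CH2:9]=[C:1]=O` is a chain of three heavy atoms joined by two double bonds, with C1 standing between the oxygen and C9, and C9 forming a methylene end. The alkyne `[CH:3]#[C:2]CF` is a chain of three carbons: C3 is its terminal carbon, C2 is the internal one, and the third carbon, attached to C2, bears the fluorine. The carbon-fluorine bond and the carbon-oxygen double bond are drawn on both sides of the arrow, and neither stands among the bonds that change. Two bonds form, C9-C3 and C1-C2. Each links one ketene carbon to one alkyne carbon: the methylene end joins the hydrogen-bearing alkyne carbon, and the carbonyl carbon joins the substituted alkyne carbon. C9-C1 drops to a single bond, and C2-C3 drops to a double bond. What is new in `O=[C:1]1[CH2:9][CH:3]=[C:2]1CF` is a four-membered carbon ring of C1, C9, C3 and C2, to which the ketene and the alkyne each supply two atoms. C1 is now a ring carbonyl carbon, bonded to C9 and C2, and the ring double bond C2-C3 bears the fluoromethyl group on C2, next to that carbonyl carbon, and hydrogen on C3. The geometries come from B3LYP-D3(BJ)/def2-SVP; the barriers, electronic energies in the gas phase, count from the separated molecules. From M06-2X/def2-TZVP to ωB97M-V/def2-TZVP this step's barrier goes from 32.6 kcal/mol to 31.5 kcal/mol: by -1.1 kcal/mol. That move has a median of -0.8 kcal/mol in its class (51 steps computed alike) and runs from -1.4 kcal/mol to +0.3 kcal/mol in eight of ten: this step lies inside that span. The barrier at M06-2X/def2-TZVP with the class's median added came within 1.1 kcal/mol of the barrier at ωB97M-V/def2-TZVP in eight of ten or more of these steps: allow for as much on a next step of the class. For this step the sum is 31.8 kcal/mol and the barrier at ωB97M-V/def2-TZVP 31.5 kcal/mol: 0.3 kcal/mol apart, within the allowance; without the median added the miss is 1.1 kcal/mol; this step is one of the 51 steps counted.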